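Drawn as `[N-:9]=[N+:1]=[O:5].CCCC[C:4]#[CH:7]>>CCCC[c:4]1[o:5][n:1][n:9][cH:7]1`, the step has two bonds to make: O5-C4 and N9-C7.

As drawn, from left to right, this step is a 1,3-dipolar cycloaddition of nitrous oxide to an alkyne.

What are the two molecules on the left? Nitrous oxide, `[N-:9]=[N+:1]=[O:5]`, is a chain of three atoms, drawn with a formal negative charge on N9 and a formal positive charge on N1; O5 is its other terminal atom. The alkyne `[CH:7]#[C:4]CCCC` is a terminal one: C7 bears a hydrogen, C4 bears a butyl chain, and C4-C7 is a triple bond.

What stands on the right? One molecule, `CCCC[c:4]1[cH:7][n:9][n:1][o:5]1`, a five-membered ring of O5, N1, N9, C7 and C4, drawn with no formal charges.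

Which of the drawn bonds are gone? No pair of atoms bonded on the left is parted on the right. O5-N1 drops to a single bond. C4-C7, triple on the left, is a double bond in the ring.

The class is one in which two molecules become one; geometries, harmonic frequencies and energies are all computed at B3LYP-D3(BJ)/def2-SVP in the gas phase; the two reaction energies told here are taken between the separate, relaxed molecules of the two sides, as the product side's energy less the reactant side's. This step's reaction energy: -46.4 kcal/mol in electronic energy, -42.7 kcal/mol with zero-point energy; the correction is +3.7 kcal/mol. Zero-point energy is what vibrations hold even at absolute zero, and the correction is its change from the reactant side to the product side; two molecules end as one, so free motion has turned into further vibrations, and the product side holds more zero-point energy. Over 30,156 computed steps of every class in which two molecules become one (up to 28 non-hydrogen atoms), the corrections centre on a median of +4.5 kcal/mol, with four in five between +3.4 kcal/mol and +5.6 kcal/mol; without a class to go by, the rule by the count of molecules gives the estimate: the electronic reaction energy plus 4.5 kcal/mol, with a margin of 1.1 kcal/mol. That count is mostly of cycloadditions, though, and a whole class of any kind can lie outside its margin. Counting this class alone, 119 steps give a median correction of +3.6 kcal/mol, four in five between +3.3 kcal/mol and +3.8 kcal/mol; the step told here stands inside that range. Knowing the class sharpens the estimate: add 3.6 kcal/mol to the electronic reaction energy of a further step to reach the one with zero-point energy, margin 0.3 kcal/mol, and at least four in five of the counted corrections lie that near the median; what the margin covers is the correction's spread, not the error of a reaction energy. This step by the count of molecules: -41.9 kcal/mol, against -42.7 kcal/mol from the calculation, a gap of 0.8 kcal/mol, inside the count's margin of 1.1 kcal/mol. By the class's rule the estimate is -46.4 kcal/mol plus 3.6 kcal/mol, or -42.8 kcal/mol: a gap of 0.1 kcal/mol to the computed -42.7 kcal/mol, inside that rule's margin of 0.3 kcal/mol; the nearer estimate is the class's.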